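The forecaster saw only the drawn structures, the list of bonds that change, the method and the medium; no energy, length or bond order of the calculation was at hand. The reactant is `[H]/N=C(/N=C\N)C(C)=N`, and with labels the whole step reads `[H]/[N:6]=[C:8](/[N:3]=[CH:4]\[NH2:5])[C:1](C)=N>>[H]/N=[CH:1]\C.[H]/[N:5]=[CH:4]/[N:3]=[C:8]=[NH:6]`. The drawing fixes the bookkeeping. H5 sits on the amino nitrogen N5. N5 is joined to C4, C4 to N3, N3 to C8, and C8 to C1, the imine carbon that also bears a methyl group. N5-H5 breaks, C1-H5 forms and C8-C1 breaks, so the molecule falls into two fragments, `[H]/N=[CH:1]\C` and `[H]/[N:5]=[CH:4]/[N:3]=[C:8]=[NH:6]`. The atoms H5, N5, C4, N3, C8 and C1 make up a ring of six at the saddle point, and N6 stands outside that ring on C8.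

From these structures the forecaster pictured a cyclic hydrogen transfer coupled to fragmentation, with the electron pairs passed round the ring. The forecaster reasoned that C1 should be a poor place to receive the pair of the breaking carbon-carbon bond, since its imine nitrogen was thought to pull only weakly and its methyl group was thought to push electron density toward it. The forecaster judged the amino group at N5 to be a reluctant donor of its hydrogen. Both ends of the transfer would then work against the polarisation that the step needs, and the barrier was expected to be that of other ring-shaped hydrogen transfers with rupture of a carbon-carbon bond. For the geometry the forecaster expected the hydrogen to lie about midway between its two partners, and it expected the carbon-carbon bond to be stretched but still partly in place. The saddle point should on that reasoning lie in the middle region of the path.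

The geometry comes next. In the optimised reactant minimum one finds N5-H5 measuring 1.03 Å at the reactant end of the path and C8-C1 measuring 1.52 Å. At the saddle point the transferring hydrogen has N5-H5 measuring 1.29 Å at the transition state on the side of its old partner. Toward the carbon the optimised structure has C1-H5 measuring 1.39 Å; on this distance, the forecast of 1.40 Å for C1-H5 came out 0.01 Å too long, which counts as a hit. The bond between the two fragments appears with C8-C1 measuring 2.14 Å. The forecast of 2.05 Å for C8-C1 came out 0.09 Å too short, which counts as a hit.

How far each bond has come is a question of bond orders: by bond order is meant the Wiberg bond order in the IAO basis, by charge the IAO charge, at B3LYP-D3(BJ)/def2-SVP. For the hydrogen, N5-H5 stands at 46% of its change in bond order at the transition state, and C1-H5 stands at 47% of its change in bond order. For the carbon-carbon bond, C8-C1 stands at 66% of its change in bond order. Over the set, the three forming and breaking bonds have made 53% of their change in bond order on average. Concerning the place of the saddle point on the path, the blind forecast that the transition state would be central holds: the transition state is central.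

The motion across the saddle point belongs to a single imaginary frequency of 1515i cm-1. Within that mode, of the stretching of the three forming and breaking bonds in the imaginary mode, C1-H5 makes up 51%, and of the stretching of the three forming and breaking bonds in the imaginary mode, C8-C1 makes up 1%.

The energies remain, and their convention is this: barriers are counted from the minimum at the reactant end of the path; unless something else is named they are given in electronic energy, in the gas phase, at ωB97M-V/def2-TZVP//B3LYP-D3(BJ)/def2-SVP. The fragmentation has a reaction energy in electronic energy between the minima at the two ends of the path at ωB97M-V/def2-TZVP//B3LYP-D3(BJ)/def2-SVP in the gas phase that comes to 15.9 kcal/mol. Two further functionals were applied to the same geometries, and with the saddle point and the minima on both sides kept as optimised at B3LYP-D3(BJ)/def2-SVP, the barrier in electronic energy above the minimum at the reactant end of the path in the gas phase comes to 60.3 kcal/mol at B3LYP-D3(BJ)/def2-SVP, 63.9 kcal/mol at M06-2X/def2-TZVP and 65.5 kcal/mol at ωB97M-V/def2-TZVP. As for the height of the climb, the blind forecast of 48.0 kcal/mol for the barrier in electronic energy above the minimum at the reactant end of the path at ωB97M-V/def2-TZVP//B3LYP-D3(BJ)/def2-SVP in the gas phase came out 17.5 kcal/mol too low.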